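Notes to self on the amidine shift in `[H]/N=[C:6](\N)[CH2:1]/[CH:9]=[O+:2]\[NH-:3]>>[H]/N=[C:6](\N)[NH:3][O:2][CH:9]=[CH2:1]`. Start with what the drawing shows. The reactant `[H]/N=[C:6](\N)[CH2:1]/[CH:9]=[O+:2]\[NH-:3]` has an amidine carbon, C6, which carries an imine nitrogen with its hydrogen, an amino group, and the methylene carbon C1. C1 is bonded to C9, a carbon with one hydrogen that is drawn with a double bond to O2. O2 has a formal positive charge and is bonded to N3, which carries one hydrogen and a formal negative charge. The chain therefore reads C6, C1, C9, O2, N3, with the charged pair at the end opposite the amidine.

In the product `[H]/N=[C:6](\N)[NH:3][O:2][CH:9]=[CH2:1]` the amidine carbon sits on N3, and the formal charges are gone. N3-C6 forms. C6-C1 breaks. C9-C1 rises to a double bond, leaving a terminal vinyl group on oxygen. C9-O2 drops to a single bond. The amidine group itself, with its two nitrogens, is drawn the same on both sides; it moves as a unit from one end of the chain to the other.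

Questions to carry along the path. How high is the barrier? Where along the bond changes does the transition state lie? Do N3-C6 and C6-C1 change together, or one after the other?

Conventions, so that I do not mix things up when I reread this: energies are given in electronic energy at B3LYP-D3(BJ)/def2-SVP in the gas phase, unless something else is named, and a barrier is counted from the minimum at the reactant end of the path. Also, by bond order is meant the Wiberg bond order in the IAO basis, by charge the IAO charge.

Now walk from the reactant end. The thing to watch at the opening point is how close N3 stands to C6, and what C6-C1 looks like there. In the calculation, 24% into the stretch of the path in which the bonds change, the electronic energy at B3LYP-D3(BJ)/def2-SVP in the gas phase stands at 24.5 kcal/mol above the minimum at the reactant end of the path; N3-C6 is 2.05 Å long (bond order 0.30), C6-C1 is 1.63 Å long (0.84).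

Next question: where is the top? Computed along the same path, the transition state lies at 40% of the stretch of the path in which the bonds change. The climb to it comes out as a 27.8 kcal/mol barrier in electronic energy above the minimum at the reactant end of the path at B3LYP-D3(BJ)/def2-SVP in the gas phase. A single-point energy on the same geometries yields a 24.0 kcal/mol barrier in electronic energy above the minimum at the reactant end of the path at ωB97M-V/def2-TZVP//B3LYP-D3(BJ)/def2-SVP in the gas phase.

Beyond the top, look again at the two bonds on C6 and compare their lengths and bond orders for yourself. At this point, 49% into the stretch of the path in which the bonds change, the electronic energy at B3LYP-D3(BJ)/def2-SVP in the gas phase stands at 26.4 kcal/mol above the minimum at the reactant end of the path; N3-C6 is 1.76 Å long (bond order 0.65), C6-C1 is 1.76 Å long (0.62).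

That leaves the question of sequence for the two bonds at the amidine carbon. As for that, along the path N3-C6 changes before C6-C1.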